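`C[C:7](C)([S@@+:4](c1ccc(Cl)cc1)[CH2-:1])[CH3:6]`

Which of H6-C1, H6-C6 and C7-S4 have to be made, and which broken? You can read that off the step as drawn: `C[C:7](C)([S@@+:4](c1ccc(Cl)cc1)[CH2-:1])[CH3:6]>>Clc1ccc([S:4][CH3:1])cc1.C[C:7](C)=[CH2:6]`. As drawn, from left to right, this step is an alpha',beta elimination of a free sulfonium ylide over five centres, the ylide carbon taking the beta hydrogen, giving an alkene and a sulfide.

Start with the left side, where you have one species, the ylide `[CH2-:1][S@+:4](c1ccc(Cl)cc1)[C:7](C)(C)[CH3:6]`. Its sulfur, S4, carries the positive charge and has three carbon partners: C1, a methylene carbon with the negative charge; a benzene ring with chlorine para to sulfur; and C7, which bears three methyl groups. One of those methyl groups is C6, and H6 is one of its hydrogens. S4 is drawn with a defined configuration.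

What do you find on the right? Two molecules. One is the sulfide `[CH3:1][S:4]c1ccc(Cl)cc1`, in which S4 links the chlorinated ring to C1, a neutral methyl carbon. The other is the alkene `[CH2:6]=[C:7](C)C`, with two methyl groups on C7 and with C6 as its methylene end.

What is new on the product side? H6-C1 forms. What is gone? H6-C6 breaks, and C7-S4 breaks. C6-C7 rises to a double bond. S4 ends neutral, with two carbon partners and no configuration marked.

The two levels differ in how the energy is computed, not in the structures: the geometries are those of B3LYP-D3(BJ)/def2-SVP; the energies are electronic, in the gas phase; each reaction energy is taken between the separate, relaxed molecules of the two sides. From B3LYP/def2-SVP to B3LYP-D3(BJ)/def2-SVP this step's reaction energy goes from -43.5 kcal/mol to -32.9 kcal/mol; that is a shift of +10.6 kcal/mol. Among the 62 steps counted for this class, shifts run from +5.4 kcal/mol to +10.6 kcal/mol in eight cases of ten, with a median of +7.5 kcal/mol; among those counted, this step lies at the upper end of that span. For a further step in this class, the estimate of the reaction energy at B3LYP-D3(BJ)/def2-SVP is the value at B3LYP/def2-SVP plus 7.5 kcal/mol; 3.1 kcal/mol is the margin, as far as that span reaches from the median; that margin is on the change of level alone. For this step the rule yields -43.5 kcal/mol plus 7.5 kcal/mol, that is -36.0 kcal/mol; at B3LYP-D3(BJ)/def2-SVP the calculation gives -32.9 kcal/mol; the difference, 3.1 kcal/mol, is inside the margin; if the 7.5 kcal/mol is left out, the gap comes to 10.6 kcal/mol.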